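I begin with the ring in which the bonds change, and I read it off the step as drawn: `CCC/[CH:5]=[CH:9]/[CH2:6][S@:2](C)=[O:7]>>CCC[C@H:5]([CH:9]=[CH2:6])[O:7][S:2]C`. At the saddle point the reacting atoms form a ring of five atoms: C5, C9, C6, S2 and O7. I walk around the drawn molecule. S2 carries O7, a methyl group and C6. C6 is a methylene end joined to C9. C9 is double-bonded to C5, and C5 carries the propyl chain. On the right of the arrow, C5 holds O7, C9 and the propyl chain. C6 is now a terminal methylene, and S2 keeps its methyl group and O7. The changes can be read directly. C5-O7 forms. C6-S2 breaks. C9-C6 rises to a double bond. C5-C9 drops to a single bond. S2-O7 drops to a single bond. As drawn, from left to right, this step is a [2,3]-sigmatropic rearrangement of an allylic sulfoxide or selenoxide (the Mislow-Evans type).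

Next I fix the geometries. The saddle point and the minima on both sides were optimised at B3LYP-D3(BJ)/def2-SVP. Every other level I use is a single point on those geometries. That leaves three questions. How high is the barrier at the geometry's own level? What does the same functional give with another basis set? What does B3LYP/6-31G(d) give on those structures?

I need a convention before any number. Unless something else is named, an energy here is an electronic energy at B3LYP-D3(BJ)/def2-SVP in the gas phase and a barrier is counted from the reactant at its lowest located minimum.

I take the geometry's own level. The calculation puts the saddle point at an 11.4 kcal/mol barrier at B3LYP-D3(BJ)/def2-SVP in the gas phase, in electronic energy, above the reactant at its lowest located minimum. The whole step from reactant to product carries a -9.8 kcal/mol reaction energy at B3LYP-D3(BJ)/def2-SVP in the gas phase, in electronic energy, between the reactant and the product, each at its lowest located minimum.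

Now I keep the functional and change the basis set. What comes out on the same structures? The saddle point now carries an 18.2 kcal/mol barrier at B3LYP-D3(BJ)/def2-TZVP//B3LYP-D3(BJ)/def2-SVP in the gas phase, in electronic energy, above the reactant at its lowest located minimum. From B3LYP-D3(BJ)/def2-SVP to B3LYP-D3(BJ)/def2-TZVP//B3LYP-D3(BJ)/def2-SVP the barrier, counted from the reactant at its lowest located minimum, rises by 6.8 kcal/mol; both barriers are in electronic energy in the gas phase. And the two ends of the step? Reactant and product are linked by a 2.6 kcal/mol reaction energy at B3LYP-D3(BJ)/def2-TZVP//B3LYP-D3(BJ)/def2-SVP in the gas phase, in electronic energy, between the reactant and the product, each at its lowest located minimum.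

Last comes the third level, with its own method and its own basis set. I ask the same two things of it. On those same geometries, the saddle point carries a 14.3 kcal/mol barrier at B3LYP/6-31G(d)//B3LYP-D3(BJ)/def2-SVP in the gas phase, in electronic energy, above the reactant at its lowest located minimum. For the two ends of the step, I get a -8.6 kcal/mol reaction energy at B3LYP/6-31G(d)//B3LYP-D3(BJ)/def2-SVP in the gas phase, in electronic energy, between the reactant and the product, each at its lowest located minimum. From B3LYP-D3(BJ)/def2-SVP to B3LYP/6-31G(d)//B3LYP-D3(BJ)/def2-SVP the barrier, counted from the reactant at its lowest located minimum, rises by 2.9 kcal/mol; both barriers are in electronic energy in the gas phase.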